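The reaction as drawn, `CO[c:6]1[cH:7][cH:4]o[cH:1]1.N#Cc1cccc([CH:3]=[O:9])c1>>CO[C:6]1=[CH:7][C@@H:4]2O[C@H:1]1[C@H:3](c1cccc(C#N)c1)[O:9]2`, has a methoxy group on C6 of the furan ring. C1 and C4 are the two ring carbons bonded to the ring oxygen, and each bears one hydrogen. C1 stands next to the methoxy-bearing C6, whereas C4 stands next to C7, which bears a hydrogen. The other molecule is an aldehyde: C3 bears a hydrogen, a double bond to O9 and a benzene ring with a cyano group in the meta position. The step drawn here, read from left to right, is a hetero-Diels-Alder reaction of a diene with a heterodienophile.

Two bonds form, C1-C3 and C4-O9. Within the former furan ring, C6-C7 rises to a double bond, while C1-C6 and C7-C4 drop to single bonds. C3-O9 drops to a single bond as well. In the product, C4 carries two oxygen atoms, and the methoxy group stays on C6.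

The saddle point of this step and the minima on both sides were optimised at B3LYP-D3(BJ)/def2-SVP in the gas phase, and every other level named here is a single point on those structures. The transition state is endo, and its reacting atoms form a ring of six atoms. How high does this saddle point lie at each level? Where does the product side lie at each?

Throughout, unless something else is named, an energy here is an electronic energy at B3LYP-D3(BJ)/def2-SVP in the gas phase and a barrier is counted from the separated molecules. The optimised saddle point carries a 15.0 kcal/mol barrier at B3LYP-D3(BJ)/def2-SVP in the gas phase, in electronic energy, above the separated molecules. Next comes a 15.4 kcal/mol barrier at ωB97X-D/def2-SVP//B3LYP-D3(BJ)/def2-SVP in the gas phase, in electronic energy, above the separated molecules, from a single point in the same basis set. Three single points in the other basis set remain, taken one functional after another. The first of them yields a 13.5 kcal/mol barrier at PBE0-D3(BJ)/def2-TZVP//B3LYP-D3(BJ)/def2-SVP in the gas phase, in electronic energy, above the separated molecules. The second yields a 17.7 kcal/mol barrier at M06-2X/def2-TZVP//B3LYP-D3(BJ)/def2-SVP in the gas phase, in electronic energy, above the separated molecules. The third yields a 16.0 kcal/mol barrier at ωB97M-V/def2-TZVP//B3LYP-D3(BJ)/def2-SVP in the gas phase, in electronic energy, above the separated molecules.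

Now the product side, in the same order. The geometry's own level assigns a 0.5 kcal/mol reaction energy at B3LYP-D3(BJ)/def2-SVP in the gas phase, in electronic energy, between the separate, relaxed molecules of the two sides. The single point in the same basis set comes to a -4.6 kcal/mol reaction energy at ωB97X-D/def2-SVP//B3LYP-D3(BJ)/def2-SVP in the gas phase, in electronic energy, between the separate, relaxed molecules of the two sides. The remaining three single points begin with a -5.2 kcal/mol reaction energy at PBE0-D3(BJ)/def2-TZVP//B3LYP-D3(BJ)/def2-SVP in the gas phase, in electronic energy, between the separate, relaxed molecules of the two sides. Then comes a -2.7 kcal/mol reaction energy at M06-2X/def2-TZVP//B3LYP-D3(BJ)/def2-SVP in the gas phase, in electronic energy, between the separate, relaxed molecules of the two sides. The series closes with a -4.8 kcal/mol reaction energy at ωB97M-V/def2-TZVP//B3LYP-D3(BJ)/def2-SVP in the gas phase, in electronic energy, between the separate, relaxed molecules of the two sides.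

How far does each single-point barrier stand from the one at the geometry's own level? For the single point in the same basis set, in electronic energy in the gas phase, the change from B3LYP-D3(BJ)/def2-SVP to ωB97X-D/def2-SVP//B3LYP-D3(BJ)/def2-SVP moves the barrier, counted from the separated molecules, by 0.4 kcal/mol: the two values count as about the same. Turning to the other basis set, in electronic energy in the gas phase, the change from B3LYP-D3(BJ)/def2-SVP to PBE0-D3(BJ)/def2-TZVP//B3LYP-D3(BJ)/def2-SVP lowers the barrier, counted from the separated molecules, by 1.5 kcal/mol. For the second of these single points, in electronic energy in the gas phase, the change from B3LYP-D3(BJ)/def2-SVP to M06-2X/def2-TZVP//B3LYP-D3(BJ)/def2-SVP raises the barrier, counted from the separated molecules, by 2.7 kcal/mol. For the third, in electronic energy in the gas phase, the change from B3LYP-D3(BJ)/def2-SVP to ωB97M-V/def2-TZVP//B3LYP-D3(BJ)/def2-SVP moves the barrier, counted from the separated molecules, by 1.0 kcal/mol: the two values count as about the same.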